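Student: How high is the barrier when `O=CCO` and `CC(=O)O` combine to `C[C@](O)(CO)OC=O`, and what does the transition state look like?

Let us begin with what a forecaster had in hand before any number was there. It saw the drawn structures, the list of bonds that change, and the method and medium that were to be used. It saw no energy, no length and no bond order.

The labelled reaction is `O=[CH:4][CH2:1]O.C[C:7](O)=[O:5]>>C[C@@:7](O)([O:5][CH:4]=O)[CH2:1]O`. In the reactants, C1 is the methylene carbon that carries a hydroxyl group, and it is bonded to the formyl carbon C4. C7 is the carboxyl carbon of the other reactant, and O5 is its doubly bonded oxygen. Set the product beside this. C1-C4 breaks. C1-C7 forms. C4-O5 forms. C7-O5 drops to a single bond. The four reacting atoms C1, C4, O5 and C7 make up a ring of four atoms at the transition state.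

Now the reasoning from the structures alone. The forecaster pictured a tight four-centre ring in which sigma bonds are exchanged. It reasoned that such an exchange should be electronically very unfavourable, since the orbitals at the formyl carbon would have to turn from one partner atom toward the other while overlapping poorly with both. The forecaster thought that the two hydroxyl groups would help somewhat but would leave this basic difficulty in place. A very high barrier was therefore expected. On the geometry, the forecaster expected the breaking carbon-carbon bond to be well stretched. It reasoned that the new carbon-oxygen contact should be shorter than that, since it thought this contact was the one that most needed to be advanced. The forecaster judged that the product would not be grossly uphill, and it reasoned that this would keep the transition state from being very late. With both of these bonds roughly equally changed in its view, the forecaster concluded that the transition state would be central.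

Next, the geometry from the calculation. The saddle point shows lengths of 2.28 Å for C1-C7 and 1.63 Å for C4-O5 and 2.09 Å for C1-C4 at the transition state.

To say how far each bond has changed we need a yardstick: by bond order is meant the Wiberg bond order in the IAO basis, by charge the IAO charge, at B3LYP-D3(BJ)/def2-SVP on the data set's geometries. On the three forming and breaking bonds in turn: C1-C7 has made 28% of its change in bond order at the transition state, C4-O5 has made 52% of its change in bond order, and C1-C4 has made 60% of its change in bond order. For the two bonds at C1, at the transition state, C1-C7 is less advanced than C1-C4. For the ring as a whole, on average the three forming and breaking bonds stand at 47% of their change in bond order at the transition state. The calculation also gives a synchronicity of 0.80 at the transition state. The fourth ring bond appears as C7-O5 with a bond order of 1.20 at the transition state.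

The energies need their convention stated once: what follows is electronic energy at B3LYP-D3/TZVP in the gas phase wherever nothing else is named, with each barrier counted from the separate reactants, each as the data set optimised it on its own. Bond orders and charges are ours, at B3LYP-D3(BJ)/def2-SVP on the geometries of the RGD1 data set; the energies are that set's own, at B3LYP-D3/TZVP; the set assigned the saddle point to this reaction with a trained classifier, and it reports no path followed from it at a DFT level. For the forward direction the calculation gives a 67.8 kcal/mol barrier in electronic energy at B3LYP-D3/TZVP in the gas phase (above the separate reactants, each as the data set optimised it on its own). Between the two sides it gives a -9.9 kcal/mol reaction energy in electronic energy at B3LYP-D3/TZVP in the gas phase (between the molecules of the two sides, each as the data set optimised it on its own). For the way back it gives a reverse barrier in electronic energy at B3LYP-D3/TZVP in the gas phase (above the product as the data set optimised it on its own) that comes to 77.6 kcal/mol.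

That leaves the verdicts, item by item. On the barrier: the blind forecast of 65.0 kcal/mol for the barrier in electronic energy at B3LYP-D3/TZVP in the gas phase (above the separate reactants, each as the data set optimised it on its own) was 2.8 kcal/mol too low. On the breaking bond: the blind forecast of 2.10 Å for C1-C4 at the transition state was 0.01 Å too long, which counts as a hit. On the new bond to oxygen: the forecast of 1.85 Å for C4-O5 was 0.22 Å too long. On the character of the saddle point: the blind forecast that the transition state would be central holds: the transition state is central. A second calculation, at the more reliable ωB97M-V/def2-TZVP//B3LYP-D3(BJ)/def2-SVP and with each molecule at its lowest located minimum, gives this step a forward barrier of 76.0 kcal/mol.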